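The forecaster saw the drawn structures, the bonds that change, the level and the medium, and it saw no number from the calculation. The step as drawn is `[nH]1[c:4]([O-:8])c(c(n1)C(F)(F)F)Cc1ccc(OC)cc1.[CH3:1][Br:9]>>c1cc(Cc2c(n[nH][c:4]2[O:8][CH3:1])C(F)(F)F)ccc1OC.[Br-:9]`. As drawn, the step is a substitution of halide by an aryloxide. The drawing shows a formal negative charge on O8, which is bonded to C4 of a five-membered ring with two adjacent nitrogens. C1 is a methyl carbon bonded to Br9. O8-C1 forms and C1-Br9 breaks.

The forecaster pictured O8 attacking C1 along the axis of the carbon-bromine bond. It expected the methyl carbon to cost little, and it thought the neighbouring benzyl group could swing aside. The forecaster reasoned that the barrier would depend mainly on how available the charge on O8 was. It thought this charge would spread into the ring. It also expected the trifluoromethyl group to draw density away. The forecaster reasoned that a localized oxygen anion would meet almost no barrier and that this spread-out anion should have to climb. It expected the strong new carbon-oxygen bond and the stable bromide to give the step a driving force. The forecaster concluded that the transition state should be somewhat early. It expected C1-Br9 to be stretched and O8-C1 to stay well longer than in the product.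

A chemist reading this wants to know two things now: how high the climb is, and how long the two bonds are at the top. The origin of both geometries and energies is OrbMol v2 (a neural network potential). The scale is gas-phase free energy (1 atm, 298 K, low modes treated after Grimme), from the complex of the two partners, unless noted. The reactants face a 15.6 kcal/mol barrier. The blind forecast of 11.0 kcal/mol for the barrier was 4.6 kcal/mol too low. A single initial conformer underlies the barrier.

Now the bonds. Wiberg bond orders and charges are those of GFN2-xTB. The two bonds that form and break carry an O8-C1 bond order of 0.35 at the saddle and a C1-Br9 bond order of 0.57. The other bond at O8 shows a C4-O8 bond order of 1.31.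

Next come the distances, with the new bond to oxygen taken up here. The geometries give O8-C1 of length 1.43 Å at the product end of the path, against O8-C1 at 2.00 Å in the transition structure. The forecast of 2.00 Å for O8-C1 proved right to the printed digit.

For the bond to bromine, the calculation yields C1-Br9 measuring 1.96 Å at the reactant end of the path and C1-Br9 at 2.37 Å at the saddle. The guess of 2.30 Å for C1-Br9 was 0.07 Å too short. The potential was fitted to ωB97M-V in def2-TZVPD.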